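What could the forecaster see, and what not? It had the drawn structures, the list of bonds that change and the question asked of it. It had no number of the calculation. You can look at the same drawing: `C[CH:8]([C:9](=O)O)[NH:6]/[N:3]=[N:1]\[H]>>C[CH2:8][NH:6][C:9](=O)O.[N:1]#[N:3]`.

Read it with me. In the reactant `[H]/[N:1]=[N:3]\[NH:6][CH:8](C)[C:9](=O)O`, C8 carries a methyl group, the carboxyl carbon C9 and the nitrogen N6. N6 is bonded to N3, N3 is double-bonded to N1, and N1 bears H1. On the product side you find `C[CH2:8][NH:6][C:9](=O)O` and `[N:1]#[N:3]`. Which bonds must change? C8-H1 forms and N6-C9 forms. N1-H1 breaks, N6-N3 breaks and C8-C9 breaks. The two nitrogen atoms N1 and N3 leave as a molecule of their own, the former H1 sits on C8 in the product, and C9 sits on N6.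

Now the reasoning from the structures alone. The forecaster reasoned that so many bond changes forced into one transition state should be expensive. It thought that the methyl and carboxyl groups would give C8 only slight help. It therefore expected a barrier near the top of what thermal rearrangements of a single molecule show. The forecaster argued that the strong driving force toward the products should leave the nitrogen fragment not completely expelled, so that N6-N3 would be stretched beyond a single bond but not broken. The forecaster pictured the hydrogen roughly in the middle of its transfer, with N1-H1 lengthened to suit. Weighing these two bonds against each other, it expected a central transition state.

Bond orders (Wiberg, IAO basis) and IAO charges are ours, at B3LYP-D3(BJ)/def2-SVP on the geometries of the RGD1 data set. The saddle point and the energies are that set's own: electronic energies at B3LYP-D3/TZVP in the gas phase, each side as the set optimised it, each molecule on its own. The set assigned the saddle point to this reaction with a trained classifier, and it reports no path followed from it at a DFT level.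

How does the picture at the saddle point look? The reacting atoms form a ring of six atoms there. Begin with the nitrogen chain, where the optimised structure has N6-N3 measuring 2.05 Å at the transition state. The forecast of 1.90 Å for N6-N3 came out 0.15 Å too short, which counts as a hit. Turn next to the hydrogen, and you find N1-H1 measuring 1.12 Å. On that length, the forecast of 1.30 Å for N1-H1 came out 0.18 Å too long.

And the carboxyl carbon? It sits between its two partners, with N6-C9 measuring 1.63 Å and C8-C9 measuring 1.68 Å. The remaining contact is C8-H1 measuring 1.84 Å.

How far has each bond come? The bond orders give shares: N6-N3 stands at 68% of its change in bond order, and N1-H1 stands at 21% of its change in bond order. For the carboxyl carbon, N6-C9 stands at 51% of its change in bond order, and C8-C9 stands at 37% of its change in bond order. For the new bond to hydrogen, C8-H1 stands at 13% of its change in bond order. Over all five, the several forming and breaking bonds have made 38% of their change in bond order on average. The blind forecast that the transition state would be central does not hold: this is an early transition state.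

What do the energies say? The step comes with a -62.9 kcal/mol reaction energy. The way back has a reverse barrier of 128.0 kcal/mol above the separate products. In the forward direction the calculation finds a barrier of 65.1 kcal/mol above the reactant. Against that figure, the blind forecast of 57.0 kcal/mol for the barrier came out 8.1 kcal/mol too low.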